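Student: In `C[C:5](C)=[CH:3][CH2:8][O:7][S@:9](=O)c1ccc(Br)cc1>>C[C:5](C)([CH:3]=[CH2:8])[S:9](=O)(c1ccc(Br)cc1)=[O:7]`, which bond moves first?

Tutor: Start with what the drawing shows. C5 carries two methyl groups and is double-bonded to C3, which bears one hydrogen. C3 is joined to the methylene carbon C8, C8 is bonded to O7, and O7 is bonded to S9. Besides O7, S9 carries a further oxygen and a bromophenyl ring. As drawn, from left to right, this step is a [2,3] rearrangement of an allyl sulfinate to an allyl sulfone.

One bond forms, C5-S9, and it ends on the carbon with both methyl groups. One bond breaks, C8-O7. Along the way, C3-C8 rises to a double bond and C5-C3 drops to a single bond, while O7-S9 rises to a double bond. So your question becomes concrete: does S9 reach C5 while C8-O7 is still in place, or does C8-O7 go ahead of it? And how far has each bond come at the top?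

At the transition state, the reacting atoms form a ring of five atoms. The breaking bond starts out as C8-O7 at 1.45 Å at the reactant end of the path, and the forming one ends as C5-S9 at 1.89 Å at the product end of the path. The optimised saddle point, with a single imaginary frequency of 256i cm-1, has C5-S9 at 2.65 Å and C8-O7 at 2.12 Å at the transition state.

Lengths alone leave the progress of each bond open, so we need a measure. Here, by bond order is meant the Wiberg bond order in the IAO basis, by charge the IAO charge, at B3LYP-D3(BJ)/def2-SVP. C5-S9 has made 23% of its change in bond order at the transition state, while C8-O7 has made 65% of its change in bond order. That answers you directly: along the path C8-O7 changes before C5-S9. The path has a single stage. This is a central transition state, and on average the two forming and breaking bonds stand at 44% of their change in bond order at the transition state.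

What happens to the charge on the departing oxygen? The calculation has -0.57 e on O7 at the reactant end of the path and -0.76 e on O7 at the transition state.

How high is the top, and where does the step end? For the energies, unless something else is named, an energy here is an electronic energy at ωB97M-V/def2-TZVP on geometries from B3LYP-D3(BJ)/def2-SVP in the gas phase and a barrier is counted from the reactant at its lowest located minimum. The calculation puts the climb at a 32.9 kcal/mol barrier at ωB97M-V/def2-TZVP//B3LYP-D3(BJ)/def2-SVP in the gas phase, in electronic energy, above the reactant at its lowest located minimum. The step ends with a -11.5 kcal/mol reaction energy at ωB97M-V/def2-TZVP//B3LYP-D3(BJ)/def2-SVP in the gas phase, in electronic energy, between the reactant and the product, each at its lowest located minimum.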